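Which groups sit on the reacting atoms of `COC[S@:3]([CH2:1][C:7](C)=[CH2:5])=[N:4]C(C)=O>>COC[S:3][N:4](C(C)=O)[CH2:5][C:7](C)=[CH2:1]`? S3 carries a methoxymethyl group and is doubly bonded to N4, which carries an acetyl group. C1 is a methylene group between S3 and C7. C7 bears a methyl group and a double bond to the methylene end C5. And the right-hand side? There N4 carries the acetyl group, S3 and C5, S3 keeps the methoxymethyl group, and C7 is double-bonded to C1. Which bonds must change to get from one side to the other? C5-N4 forms, C1-S3 breaks, C5-C7 and S3-N4 drop to single bonds and C7-C1 rises to a double bond.

The step drawn here, read from left to right, is a [2,3] rearrangement of an allyl sulfilimine to an N-allyl sulfenamide.

From these structures one would expect bond making and bond breaking to run in concert through a single transition state, with no intermediate on the path. The forecaster argued that the acetyl group would make N4 a poorer nucleophile and that the barrier should go up somewhat. The forecaster reasoned that the product should be much more stable than the reactant, so the transition state should lie early. The forecaster expected C1-S3 to give way ahead of C5-N4, and it reasoned that the sulfur-carbon bond would be the weaker of the two.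

All of that stays a mere claim until the path itself has been examined. Unless something else is named, barriers are counted from the minimum at the reactant end of the path and given in electronic energy, in the gas phase, at B3LYP-D3(BJ)/def2-SVP. Charges are IAO charges and bond orders are Wiberg bond orders in the IAO basis.

How far does N4 stand from C5 on the way up, and how strong is C1-S3 there? Once 25% of the stretch of the path in which the bonds change lies behind, the electronic energy at B3LYP-D3(BJ)/def2-SVP in the gas phase has come to 14.4 kcal/mol above the minimum at the reactant end of the path; C5-N4 measures 2.58 Å (bond order 0.10), C1-S3 measures 2.19 Å (0.61).

Where along this stretch does the saddle point lie? 45% of the stretch of the path in which the bonds change lies before the transition state.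

How high is that saddle point? The calculation gives a barrier of 26.8 kcal/mol in electronic energy above the minimum at the reactant end of the path at ωB97M-V/def2-TZVP//B3LYP-D3(BJ)/def2-SVP in the gas phase. The path's own figure stands at a barrier of 16.6 kcal/mol in electronic energy above the minimum at the reactant end of the path at B3LYP-D3(BJ)/def2-SVP in the gas phase. The blind forecast of 20.0 kcal/mol for the barrier in electronic energy above the minimum at the reactant end of the path at B3LYP-D3(BJ)/def2-SVP in the gas phase came out 3.4 kcal/mol too high.

As to where the saddle point falls between the two ends, the blind forecast that the transition state would be early holds: judged by how far the bond changes have come at the transition state, 38% on average (under 40% early, over 60% late), the transition state is early; the per cent of the stretch says where it lies on the way, which is another measure.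

Do C1-S3 and C5-N4 change together, or one after the other? The blind forecast that C1-S3 would change before C5-N4 along the path holds: along the path C1-S3 changes before C5-N4.

Which of the two has come further at the saddle point itself? At the transition state, C5-N4 is less advanced than C1-S3.

And where does each bond reach its midpoint? C1-S3 is half changed at 43% of the stretch of the path in which the bonds change, and C5-N4 is half changed at 66% of that stretch.

Could a second stage be hiding somewhere on this path? The blind forecast that the path would run in one stage holds: the path has a single stage.

What has become of C5-N4 and C1-S3 once the saddle point lies behind? Once 75% of the stretch of the path in which the bonds change lies behind, the electronic energy at B3LYP-D3(BJ)/def2-SVP in the gas phase has come to 9.2 kcal/mol above the minimum at the reactant end of the path; C5-N4 measures 1.90 Å (bond order 0.63), C1-S3 measures 2.68 Å (0.14). The path goes on beyond the point at 75% of that stretch: the energy there is still 36.0 kcal/mol above the minimum at the product end of the path. The calculation finds a reaction energy of -26.8 kcal/mol in electronic energy between the minima at the two ends of the path at B3LYP-D3(BJ)/def2-SVP in the gas phase. A basis as small as def2-SVP describes oxidised sulfur poorly. B3LYP-D3(BJ)/def2-SVP puts this step's reaction energy too low: on the same geometries ωB97M-V/def2-TZVP gives -20.8 kcal/mol.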